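Read from the left side of `C/[CH:5]=[C:1](\O)[NH:8][C:3](=O)O>>[H]/[N:8]=[C:1](\O)[CH:5](C)[C:3](=O)O`, a methyl group and one hydrogen sit on C5, and C5 is doubly bonded to C1. C1 also carries a hydroxyl group and N8. N8 carries one hydrogen and C3, and C3 is the carbon of a carboxyl group, with its carbonyl oxygen and its hydroxyl group. Both molecules are open chains as drawn.

Steps of two public data sets, computed anew, with the same pattern of forming, breaking and order-changing bonds between the same elements make up its class.

Which atom holds the carboxyl group at each end of this step? On the left it stands on nitrogen, at N8; on the right it stands on carbon, at C5. The bond C3-C5 forms and the bond N8-C3 breaks. C3 keeps both of its oxygens, and C5 keeps its methyl group and its hydrogen, so C5 now bears four single bonds: to the methyl carbon, the hydrogen, C1 and C3.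

What happens between C1 and its two neighbours? The carbon-carbon double bond of the reactant is gone: C1-C5 drops to a single bond. N8-C1 rises to a double bond. N8 now bears its hydrogen and C1 alone, and C1 keeps its hydroxyl group.

Does any hydrogen change its atom? Each hydrogen stands on the same atom on both sides of the arrow.

Which atoms make up the reacting centre? They are C1, C3, C5 and N8. At the saddle point these reacting atoms form a ring of four atoms, with C3 bonded across it between N8 and C5.

Electronic energies in the gas phase, barriers from the minimum at the reactant end of the path; both levels on geometries from B3LYP-D3(BJ)/def2-SVP. Between M06-2X/def2-TZVP and ωB97M-V/def2-TZVP this step's barrier moves by -1.7 kcal/mol: from 57.3 kcal/mol to 55.6 kcal/mol. Its class, 196 steps computed alike, has a median of -1.6 kcal/mol for that change, with eight of ten from -2.2 kcal/mol to 0.0 kcal/mol: this step lies inside that span. The barrier at M06-2X/def2-TZVP with the class's median added came within 1.6 kcal/mol of the barrier at ωB97M-V/def2-TZVP in eight of ten or more of these steps: allow for as much on a next step of the class. For this step too the sum came within the allowance: 55.7 kcal/mol, 0.1 kcal/mol from its barrier at ωB97M-V/def2-TZVP; with nothing added the two barriers lie 1.7 kcal/mol apart; this step is one of the 196 steps counted.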